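In the bicyclic lactone on the left of `COC(=O)[C:9]1=[CH:6][C@@H:8]2C[C@@H](C(=O)C(F)(F)F)[C@H:4]1[O:7][C:5]2=O>>COC(=O)[C:9]1=[CH:4][C@H](C(=O)C(F)(F)F)C[CH:8]=[CH:6]1.O=[C:5]=[O:7]`, a methyl ester group sits on the alkene carbon C9, and a trifluoroacetyl group sits on the ring carbon bonded to C4.

The step drawn here, read from left to right, is a retro-Diels-Alder loss of carbon dioxide from the bicyclic adduct of a 2-pyrone and an alkene.

C4 and C8 are the bridgeheads of the reactant, each bearing one hydrogen, and three two-atom bridges join them. One bridge is the carbon-carbon double bond between C9 and C6: C4 is bonded directly to C9, the ester-bearing end, and C8 is bonded directly to C6, the other end. Another bridge is the lactone unit, in which O7 is bonded to C4, C5 is bonded to C8, and C5 also carries a carbonyl oxygen. The third bridge is a methylene group joined to C8 and the trifluoroacetyl-bearing carbon joined to C4. The lactone ring runs through C4, O7, C5, C8, C6 and C9, and it has six members.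

Two single bonds break, C8-C5 and C4-O7, and these are the two bonds that tie the lactone unit to the carbocycle. C5 and O7 leave as carbon dioxide, in which O7-C5 rises to a double bond. C6-C9 drops to a single bond. C8-C6 rises to a double bond, and C9-C4 rises to a double bond. In the cyclohexadiene that results, C4 and C8 are alkene carbons, each bearing one hydrogen and neither of them a stereocentre any longer.

Counted from the reactant at its lowest located minimum: electronic energies, gas phase, geometries from B3LYP-D3(BJ)/def2-SVP throughout. -2.1 kcal/mol: by so much this step's barrier moves from B3LYP-D3(BJ)/def2-SVP, 32.5 kcal/mol, to B3LYP-D3(BJ)/def2-TZVP, 30.4 kcal/mol. For that change the class's median is -2.4 kcal/mol over 244 steps computed alike; eight of ten lie between -3.0 kcal/mol and -1.9 kcal/mol; this step lies inside that span. What carries over to a next step computed alike is the barrier at B3LYP-D3(BJ)/def2-SVP plus the class's median, with an allowance of 0.6 kcal/mol, as an estimate of the barrier at B3LYP-D3(BJ)/def2-TZVP: of the steps counted, eight of ten or more bear that out. With nothing added this step's barrier at B3LYP-D3(BJ)/def2-SVP lies 2.1 kcal/mol from the one at B3LYP-D3(BJ)/def2-TZVP; the class's median brings it to 30.1 kcal/mol, which is 0.3 kcal/mol off: within the allowance. The 244 steps counted include this step. On the same geometries the more reliable ωB97M-V/def2-TZVP gives this step a barrier of 39.1 kcal/mol.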